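`C/[N+:8]([CH2-:9])=[CH:2]\C#N.CCO[C:4]#[CH:3]`

Notes to self on what "the barrier" of this cycloaddition means. Bonds to track: C2-C3 forms and C9-C4 forms. Nothing on the drawn structures breaks outright. The partners are `C/[N+:8]([CH2-:9])=[CH:2]\C#N` and `CCO[C:4]#[CH:3]`, and the product is `CCO[C:4]1=[CH:3][C@H:2](C#N)[N:8](C)[CH2:9]1`. C2 carries the cyano group, C9 is the methylene end on the other side of N8, and N8 bears a methyl group. On the alkyne, C4 carries the ethoxy group and C3 is the end with the hydrogen. The drawn product is a five-membered ring, with the ethoxy group still on C4 and the cyano group still on C2.

Questions before any number goes down. How high is the saddle point? Counted from where? How far does the answer move with the level, and with a solvent model?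

Convention for these notes: energies are given in electronic energy at ωB97M-V/def2-TZVP//B3LYP-D3(BJ)/def2-SVP in the gas phase, unless something else is named, and a barrier is counted from the separated molecules. With that fixed, the saddle point comes out with a barrier of 2.1 kcal/mol in electronic energy above the separated molecules at ωB97M-V/def2-TZVP//B3LYP-D3(BJ)/def2-SVP in the gas phase.

Starting point of the count. What does the same saddle point give when the count starts elsewhere? The calculation then finds a barrier of 6.7 kcal/mol in electronic energy above the complex of the two partners at ωB97M-V/def2-TZVP//B3LYP-D3(BJ)/def2-SVP in the gas phase. How far apart do the two zeros lie at the level of the geometries? There, counted from the complex of the two partners the barrier in electronic energy at B3LYP-D3(BJ)/def2-SVP in the gas phase is 6.2 kcal/mol higher than counted from the separated molecules. One caution: in a basis of this size each partner borrows the other's basis functions once the two are close, which lowers the complex and the transition state by a few kcal/mol against the separated molecules (basis-set superposition).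

Level of theory. The geometries stay the same and only the energy evaluation changes: on the geometries optimised at B3LYP-D3(BJ)/def2-SVP, the saddle point's and those of the minima on both sides, the barrier in electronic energy above the separated molecules in the gas phase comes to -0.2 kcal/mol at B3LYP-D3(BJ)/def2-SVP, 5.1 kcal/mol at B3LYP/6-31G(d), 2.8 kcal/mol at M06-2X/def2-TZVP, 3.9 kcal/mol at ωB97X-D/def2-TZVP and 2.1 kcal/mol at ωB97M-V/def2-TZVP. Taken one at a time against the geometry's own level, in electronic energy in the gas phase, the change from B3LYP-D3(BJ)/def2-SVP to B3LYP/6-31G(d)//B3LYP-D3(BJ)/def2-SVP raises the barrier, counted from the separated molecules, by 5.3 kcal/mol. Next, in electronic energy in the gas phase, the change from B3LYP-D3(BJ)/def2-SVP to M06-2X/def2-TZVP//B3LYP-D3(BJ)/def2-SVP raises the barrier, counted from the separated molecules, by 3.0 kcal/mol. And in electronic energy in the gas phase, the change from B3LYP-D3(BJ)/def2-SVP to ωB97X-D/def2-TZVP//B3LYP-D3(BJ)/def2-SVP raises the barrier, counted from the separated molecules, by 4.1 kcal/mol.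

Medium, noted at the end. There are two solvents, each with two continuum models, all at the level of the geometries. For toluene, going from the gas phase to a conductor-like polarizable continuum model of toluene at B3LYP-D3(BJ)/def2-SVP, in electronic energy, raises the barrier, counted from the separated molecules, by 2.1 kcal/mol. With the other model, going from the gas phase to the SMD (solvation model based on density) continuum model of toluene at B3LYP-D3(BJ)/def2-SVP, in electronic energy, raises the barrier, counted from the separated molecules, by 1.5 kcal/mol. For acetonitrile, going from the gas phase to a conductor-like polarizable continuum model of acetonitrile at B3LYP-D3(BJ)/def2-SVP, in electronic energy, raises the barrier, counted from the separated molecules, by 3.9 kcal/mol. Finally, going from the gas phase to the SMD (solvation model based on density) continuum model of acetonitrile at B3LYP-D3(BJ)/def2-SVP, in electronic energy, raises the barrier, counted from the separated molecules, by 3.3 kcal/mol.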